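One bond has to break and three have to change order in `Brc1ccc([C@@H:6]2[CH2:9][CH:4]=[N:8]2)cc1>>Brc1ccc(/[CH:6]=[N:8]\[CH:4]=[CH2:9])cc1`: C9-C6 breaks, C9-C4 rises to a double bond, N8-C6 rises to a double bond, and C4-N8 drops to a single bond. No bond appears between atoms that were unconnected in the reactant. The reactant is a four-membered ring. C6 carries one hydrogen and the para-bromophenyl group, and it is bonded to C9 and N8. C9 is a methylene group lying between C6 and C4. C4 carries one hydrogen and is double-bonded to N8, and N8 is singly bonded to C6, which completes the ring.

The bookkeeping at each atom can be done from the drawing. C6 loses its bond to C9 and is double-bonded to N8 in the product. C9 loses the same bond and is double-bonded to C4. N8 keeps both of its neighbours, and its double bond now points toward C6 in place of C4. The product is therefore an open chain running from C6 through N8 and C4 to C9, with a terminal methylene group at C9 and the two double bonds separated by the single bond C4-N8. C6 is the stereocentre of the reactant; in the product it is a doubly bonded carbon with one hydrogen, and the stereocentre is gone. As drawn, the aryl group and C4 stand on the same side of the double bond between C6 and N8. No hydrogen changes its atom, and the bromine and the aryl group stay outside the bonds that change.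

No structure was relaxed in a solvent: each number there rests on single points at the gas-phase geometries and is set against the gas phase; energies are electronic, at B3LYP-D3(BJ)/def2-SVP, the barrier counted from the minimum at the reactant end of the path; 0.5 kcal/mol or less counts as about the same. The calculation gives this ring opening a barrier of 34.5 kcal/mol in the gas phase. For acetonitrile, the conductor-like model raises the barrier by 0.1 kcal/mol; SMD raises it by 1.1 kcal/mol: the first counts as about the same as in the gas phase. For toluene, the conductor-like model leaves the barrier unchanged to the tenth of a kcal/mol; SMD raises it by 1.1 kcal/mol: the first counts as about the same as in the gas phase. Between the two solvents in the conductor-like model the barrier differs by 0.1 kcal/mol, which counts as about the same. The charges are IAO charges. The labelled atoms as drawn are the ring atoms C6, C9, C4 and N8, and the bonds that change at them are C9-C6, C9-C4, N8-C6 and C4-N8. Signs aside, the labelled atoms bear about as much charge at the transition state as at the reactant end of the path. Take 100 steps computed alike whose labelled atoms bear about as much charge, signs aside, at the transition state: acetonitrile in the conductor-like model lowers the barrier in 48 of them, leaves it about the same in 35 and raises it in 17; this step is among the 35 with about the same barrier; in SMD acetonitrile raises this step's barrier.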